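A methyl group on one ring carbon, a hydrogen on the other, and one methyl group and one hydrogen on each alkene carbon: these are the groups that sit at the reacting atoms of `C[c:11]1[n:2][n:4][cH:1][n:8][n:3]1.C/[CH:10]=[CH:7]/C>>C[C@@:11]12[N:2]=[N:4][C@@H:1]([N:8]=[N:3]1)[C@@H:7](C)[C@@H:10]2C`. As drawn, from left to right, this step is a Diels-Alder reaction of an azine with an alkene.

What is each molecule? The first is a six-membered ring of two carbons and four nitrogens. C11 carries the methyl group and C1 carries the hydrogen. These two carbons are linked through N2 and N4 on one side of the ring and through N3 and N8 on the other. The second molecule is an open-chain alkene of four carbons. Its double bond joins C10 and C7, and its two methyl groups stand trans across that bond.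

Which new bonds are needed? Two bonds form, and each joins a ring carbon to an alkene carbon. C11-C10 is one new bond, made at the carbon with the methyl group. C1-C7 is the other, made at the carbon with the hydrogen.

What becomes of the bonds already present? C10-C7 drops to a single bond. In the ring, C11-N2, C11-N3, C1-N4 and C1-N8 each drop to a single bond, while N2-N4 and N3-N8 each rise to a double bond. No bond breaks as drawn, and all four nitrogens stay in the molecule.

What is new in the product? It is a bicyclic cage with C11 and C1 as its bridgeheads, joined by three bridges of two atoms each: N2-N4, N3-N8 and C10-C7. C11 now bears its methyl group, two nitrogens and C10, and C1 bears its hydrogen, two nitrogens and C7.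

Electronic energies in the gas phase, barriers from the separated molecules; both levels on geometries from B3LYP-D3(BJ)/def2-SVP.

10.4 kcal/mol at B3LYP-D3(BJ)/def2-SVP, 14.5 kcal/mol at ωB97M-V/def2-TZVP: this step's barrier moves by +4.1 kcal/mol between the two. Eight of ten of the 221 steps of its class computed alike show a move between +3.2 kcal/mol and +6.0 kcal/mol, with a median of +4.2 kcal/mol: this step lies inside that span. The barrier at B3LYP-D3(BJ)/def2-SVP with the class's median added came within 1.8 kcal/mol of the barrier at ωB97M-V/def2-TZVP in eight of ten or more of these steps: allow for as much on a next step of the class. Tried on this step: 14.6 kcal/mol expected, 14.5 kcal/mol found at ωB97M-V/def2-TZVP: off by 0.1 kcal/mol, inside the allowance.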